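`Fc1ccccc1[C:4]#[N+:9][S-:6].CO[C:7]#[CH:3]>>CO[c:7]1[c:4](-c2ccccc2F)[n:9][s:6][cH:3]1`

`Fc1ccccc1[C:4]#[N+:9][S-:6].FC(F)(F)[C:7]#[CH:3]>>Fc1ccccc1-[c:4]1[n:9][s:6][cH:3][c:7]1C(F)(F)F`

As drawn, from left to right, either reaction is a 1,3-dipolar cycloaddition of a nitrile sulfide to an alkyne.

The nitrile sulfide is the same molecule in the methoxy member and the trifluoromethyl member. Its three-atom chain runs from C4 through N9 to S6: C4 is drawn triple-bonded to N9, N9 carries a formal positive charge, and S6, singly bonded to N9, carries a formal negative charge. C4 also bears a fluorophenyl ring, with the fluorine on the ring carbon next to the one attached to C4. The partner in each member is a terminal alkyne, with C7 triple-bonded to C3 and a hydrogen on C3. Two bonds form in each reaction: C4-C7 joins the carbon end of the nitrile sulfide to the substituted alkyne carbon, and S6-C3 joins its sulfur end to the alkyne carbon that bears hydrogen. No bond is drawn as breaking. C4-N9 and C7-C3, each a triple bond in its reactant, become bonds of the new ring. The one group that is changed sits on C7, an atom that gains a bond: the methoxy member has a methoxy group there, attached through oxygen, and the trifluoromethyl member has a trifluoromethyl group, attached through carbon. Each product is an isothiazole, with a five-membered ring that holds one nitrogen and one sulfur. Its ring runs C4, N9, S6, C3, C7 and back to C4, with the fluorophenyl ring on C4, the changed group on C7 and hydrogen on C3.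

A barrier means, for both members, the height above the separated molecules; which barrier is the lower is said only for gaps over 1.0 kcal/mol; one set of geometries, from the gas phase, serves both media; every barrier below is an electronic energy at B3LYP-D3(BJ)/def2-SVP. In the gas phase the calculation gives 7.9 kcal/mol for the methoxy member and 2.8 kcal/mol for the trifluoromethyl member, a gap of 5.1 kcal/mol with the trifluoromethyl member as the lower. In a conductor-like polarizable continuum model of toluene one finds a barrier of 9.3 kcal/mol for the methoxy member and of 4.0 kcal/mol for the trifluoromethyl member; between the two lies a gap of 5.3 kcal/mol, the trifluoromethyl member being the lower. The barriers move by +1.4 kcal/mol for the methoxy member and by +1.2 kcal/mol for the trifluoromethyl member between the gas phase and the conductor-like model of toluene; the trifluoromethyl member's barrier less the methoxy member's makes a gap of -5.1 kcal/mol before the change and of -5.3 kcal/mol after, a move of 0.2 kcal/mol. Over 312 counted pairs, made of 247 reactions of this class, a barrier's move has a median size of 1.2 kcal/mol, a gap's move one of 0.1 kcal/mol, and eight of ten gaps move by no more than 0.3 kcal/mol; 99 of the pairs have a gap that is called in the gas phase: in the conductor-like model of toluene the order is kept in 91 of these, turned round in none and too close to call in 8; this pair is one of those counted. For a further pair of this class, the gap in the gas phase carries over to the conductor-like model of toluene as it is, within 0.3 kcal/mol in eight cases of ten; a barrier by itself moves by 1.2 kcal/mol in the median, at least twice as far as a gap (0.1 kcal/mol); these numbers are on the change of medium alone, not on how true the continuum model is. With 0.2 kcal/mol, the move of this pair's gap lies within the allowance of 0.3 kcal/mol; and the order stands: the lower barrier is the trifluoromethyl member's in the gas phase and in the conductor-like model of toluene.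

How often such an estimate holds was counted on some computed cases of the class; for further cases it may hold less often.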